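How high is the barrier for this step, and is "the barrier" one number?

Let us read the drawing together: `c1(OCC#Cc2cccc(n2)C)cc(c[n:7]c1)C(OC)=O.c1([CH2:5][Br:6])ccc(cc1)F>>c1cc(F)ccc1[CH2:5][n+:7]1cc(cc(OCC#Cc2nc(C)ccc2)c1)C(OC)=O.[Br-:6]`. On the left, N7 is the ring nitrogen, and each ring carbon next to it bears a hydrogen. The ester group and the oxygen-linked chain, which ends in a methyl-substituted pyridine ring, sit one ring atom further out, one on each side. C5 bears two hydrogens, Br6 and a benzene ring with a fluorine opposite the point of attachment. On the right, N7 bears C5 and a formal positive charge, and Br6 stands alone as bromide. So N7-C5 forms and C5-Br6 breaks.

The change drawn is an SN2 attack on an alkyl halide by a pyridine-type nitrogen.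

Several questions are open. How high is the saddle point between the two sides? In which kind of energy is that height quoted? From which zero is it counted?

For the height, the measure is gas-phase electronic energy, from the separate molecules, unless said otherwise. Both energies and geometries stem from a neural network potential named OrbMol v2. Here the step has a 21.0 kcal/mol barrier in electronic energy above the isolated molecules. The path began from a single starting conformer.

Now take the kind of energy. The treatment of low modes after Grimme gives each vibration an entropy between that of a harmonic oscillator and that of a free rotor, nearer the rotor the softer the vibration, while zero-point energy and enthalpy stay harmonic. The barrier counted from the isolated molecules goes up by 16.1 kcal/mol as free energy (1 atm, 298 K, low modes treated after Grimme) takes the place of electronic energy. The step then carries a 37.1 kcal/mol barrier in free energy above the separated molecules.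

Now take the zero. Two molecules can be taken apart, or as the bound pair that they form on the reactant side. Counting from the partners' complex instead of the isolated molecules puts 12.8 kcal/mol on the electronic barrier. That same saddle point carries a 33.8 kcal/mol barrier in electronic energy above the complex of the two partners. Beside it stands a 34.7 kcal/mol barrier in free energy above the complex of both partners. The potential was built to copy ωB97M-V with def2-TZVPD.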